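Start with what sits on the reacting atoms, before any energy comes into it. Here is the first molecule, `COC(=O)[N-:4][N+:6](C)=[CH2:9]`. What do you see? N4 carries the methoxycarbonyl group and a formal negative charge. Its neighbour N6 carries a methyl group and a formal positive charge, and N6 is double-bonded to C9, a methylene end with two hydrogens. Now the second molecule, `Fc1ccc([C:2]#[CH:7])cc1`. Its triple bond joins C2, which bears the fluorophenyl ring, to C7, which bears one hydrogen.

The two ends of the first molecule, N4 and C9, have to meet the two ends of that triple bond. In how many ways can they do it? In two. On the path called substituted carbon at carbon, drawn as `COC(=O)[N-:4][N+:6](C)=[CH2:9].Fc1ccc([C:2]#[CH:7])cc1>>COC(=O)[N:4]1[N:6](C)[CH2:9][C:2](c2ccc(F)cc2)=[CH:7]1`, C9-C2 forms and N4-C7 forms: the aryl-bearing carbon ends up on the methylene carbon. On the path called substituted carbon at nitrogen, drawn as `COC(=O)[N-:4][N+:6](C)=[CH2:9].Fc1ccc([C:2]#[CH:7])cc1>>COC(=O)[N:4]1[N:6](C)[CH2:9][CH:7]=[C:2]1c1ccc(F)cc1`, C9-C7 forms and N4-C2 forms: the aryl-bearing carbon ends up on the nitrogen with the carbamate. On both paths C9-N6 drops to a single bond, and the two alkyne carbons stay joined by a double bond. The products, `COC(=O)N1C=C(c2ccc(F)cc2)CN1C` and `COC(=O)N1C(c2ccc(F)cc2)=CCN1C`, are both five-membered rings.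

What would you say with only the drawing in hand? The forecaster reasoned that the aryl group would find room next to the bare methylene. It thought that the same group would find none next to the nitrogen that carries the carbamate. It judged that the electronic terms of the two arrangements would nearly balance. The forecaster expected that the substituted carbon at carbon path would have the lower barrier.

The setting, unless another is named: electronic energy, ωB97M-V/def2-TZVP//B3LYP-D3(BJ)/def2-SVP, the gas phase; a barrier is measured from the separated molecules. The blind forecast that the substituted carbon at carbon path would have the lower barrier does not hold: the barrier in electronic energy above the separated molecules at ωB97M-V/def2-TZVP//B3LYP-D3(BJ)/def2-SVP in the gas phase on the substituted carbon at carbon path, 7.4 kcal/mol, and that on the substituted carbon at nitrogen path, 6.6 kcal/mol, are about the same.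

How far apart are they, exactly? The barrier in electronic energy above the separated molecules at ωB97M-V/def2-TZVP//B3LYP-D3(BJ)/def2-SVP in the gas phase of the substituted carbon at nitrogen path and that of the substituted carbon at carbon path lie 0.8 kcal/mol apart, which counts as about the same. The substituted carbon at nitrogen path and the substituted carbon at carbon path lie too close to name a winner.

Where do the two transition states stand, then? For the bookkeeping, the charges are IAO charges and the bond orders are of Wiberg's kind, in the IAO basis, at B3LYP-D3(BJ)/def2-SVP. The transition state is early in both paths.

Take the substituted carbon at carbon path and look at its two new bonds. C9-C2 has covered 24% of the way to its product bond order at the transition state of the substituted carbon at carbon path, and N4-C7 has covered 28% of the way to its product bond order. At the transition state of the substituted carbon at carbon path, N4-C7 and C9-C2 are about equally far along.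

Now turn to the substituted carbon at nitrogen path and ask the same question. C9-C7 has covered 34% of the way to its product bond order at the transition state of the substituted carbon at nitrogen path, and N4-C2 has covered 15% of the way to its product bond order. At the transition state of the substituted carbon at nitrogen path, C9-C7 is further along than N4-C2.

What about the charges on the two ends of the first molecule at these saddle points? At the methylene carbon, the charge on C9 at the transition state of the substituted carbon at carbon path, -0.15 e, and that at the transition state of the substituted carbon at nitrogen path, -0.15 e, are about the same. At the nitrogen with the carbamate, the charge on N4 at the transition state of the substituted carbon at nitrogen path, -0.34 e, is more negative than that at the transition state of the substituted carbon at carbon path, -0.29 e.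

And the alkyne carbons? On the substituted carbon at carbon path you find C2 with a charge of -0.10 e at the transition state of the substituted carbon at carbon path and C7 with a charge of -0.15 e. On the substituted carbon at nitrogen path you find C7 with a charge of -0.25 e at the transition state of the substituted carbon at nitrogen path and C2 with a charge of 0.01 e.

And the two products, once relaxed? The reaction energy in electronic energy between the separate, relaxed molecules of the two sides at ωB97M-V/def2-TZVP//B3LYP-D3(BJ)/def2-SVP in the gas phase on the substituted carbon at carbon path, -67.2 kcal/mol, is lower than that on the substituted carbon at nitrogen path, -65.4 kcal/mol.

One more pair of barriers ends the case: the barrier in electronic energy above the separated molecules at B3LYP-D3(BJ)/def2-SVP in the gas phase on the substituted carbon at nitrogen path, 0.0 kcal/mol, is lower than that on the substituted carbon at carbon path, 2.3 kcal/mol.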